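Bonds to make and break, read off the labels in `CCCCC[C@](C)(c1cccc(OCc2ccccn2)c1)[OH:1].CN(C)c1cc[n+:8]([C:9](C)=O)cc1.C[C:4](=O)[O-:3]>>CCCCC[C@](C)(c1cccc(OCc2ccccn2)c1)[O:1][C:9](C)=O.C[C:4](=O)[OH:3].CN(C)c1cc[n:8]cc1`: O1-C9 forms and H1-O3 forms, while C9-N8 breaks and O1-H1 breaks.

The change drawn is an acyl transfer from an acyl pyridinium ion to an alcohol, with a carboxylate taking the proton.

Now the groups on the reacting atoms. O1 is the hydroxyl oxygen of the substrate, on a carbon that carries a methyl group, a pentyl chain and a benzene ring. That benzene ring also bears an ether side chain ending in a pyridine ring. C9 is the carbonyl carbon of the acetyl dimethylaminopyridinium. It bears a methyl group and the carbonyl oxygen, and it is bonded to N8, the ring nitrogen with the formal positive charge. The dimethylamino group stands on the ring carbon para to N8. O3 is the acetate oxygen with the formal negative charge, bonded to C4, which also carries a carbonyl oxygen. In the products the former H1 sits on O3 in acetic acid, O1 carries the acetyl group, and N8 is a neutral ring nitrogen.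

What is open? How long are the four bonds at the saddle point, and is H1 nearer O1 or O3?

For comparison, the reactant has C9-N8 of length 1.47 Å at the start of the path and O1-H1 at 1.00 Å in the path's first minimum. The saddle point shows 1.96 Å for O1-C9 and 1.16 Å for H1-O3 and 1.53 Å for C9-N8 and 1.26 Å for O1-H1. In the product the computation yields O1-C9 measuring 1.36 Å at the product end and H1-O3 at 0.98 Å at the product end of the path.

A second measure comes in here: GFN2-xTB provided the Wiberg bond orders. How do O1-C9 and C9-N8 compare at the saddle point? The optimised structure shows O1-C9 with a bond order of 0.34 at the transition state and C9-N8 with a bond order of 0.82.

And the two bonds to H1? The saddle point has O1-H1 with a bond order of 0.33 and H1-O3 with a bond order of 0.49.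

What about C4-O3, drawn single on both sides? On the acetate side the computed structure has C4-O3 with a bond order of 1.31.

Two questions remain: what is the barrier, and where does the step come out?

Behind geometries and energies stands OrbMol v2, a neural network potential. The potential aims to copy ωB97M-V/def2-TZVPD. A small network taught on like steps at the potential's target DFT level adjusted the electronic energies and left the geometries unchanged.

On the energies, numbers mean gas-phase electronic energy, counted from the path's first minimum; at the reactant end the molecules form one complex.

The computation returns an activation barrier of 9.8 kcal/mol. The start is one located arrangement of the partners, in one conformer, which need not be the lowest.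

The step as a whole carries a -11.8 kcal/mol reaction energy, from start to end of the path, with the products together as one complex. The electronic energies include no zero-point energy, while a hydrogen moves in this step. The path ends with the pyridine off the carbon, and a shallow adduct in between cannot be ruled out at the reference level.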